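The 3-furyl member: `CO[C:4]([O:9][C@@H:2](c1ccoc1)[CH:3]=[CH2:7])=[CH2:1]>>CO[C:4](=[O:9])[CH2:1][CH2:7]/[CH:3]=[CH:2]/c1ccoc1`. The cyclopropyl member: `CO[C:4]([O:9][C@@H:2](C1CC1)[CH:3]=[CH2:7])=[CH2:1]>>CO[C:4](=[O:9])[CH2:1][CH2:7]/[CH:3]=[CH:2]/C1CC1`. The two reactions shown share their class: either one, taken from left to right as drawn, is a Claisen-type [3,3]-sigmatropic rearrangement of an allyl vinyl or allyl aryl ether, sulfide or amine.

One group separates the two structures: the 3-furyl member has a 3-furyl ring on C2, where the cyclopropyl member has a cyclopropyl ring. Everything else in the two drawings is identical, so one description does for both.

Left-hand side: an ether, with O9 bridging C2 and C4. C4 carries a methoxy group and is double-bonded to C1, a methylene end. C2 is a stereocentre and carries the vinyl unit, C3 double-bonded to C7, which ends in a methylene.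

Right-hand side: an open-chain methyl ester, with O9 as the carbonyl oxygen on C4, and a chain running from C4 through C1 and C7 to C3 and C2. The alkene at the far end is drawn trans.

Bonds to note: C1-C7 forms and O9-C2 breaks. C4-O9 rises to a double bond, and so does C2-C3. C1-C4 drops to a single bond, and so does C3-C7.

Where the changed group sits: directly on C2, a reacting atom, on both sides. On the left, C2 is the carbon bonded to O9. On the right, C2 is an alkene carbon, bonded to C3 by the double bond.

In the solvent model no structure is relaxed again: reactants and products stand as optimised in the gas phase; a difference of 1.0 kcal/mol or less is too close to call; above that, the lower reaction energy is the more negative or less positive one; only the medium changes; the reaction energies stay electronic and at B3LYP-D3(BJ)/def2-SVP; both reaction energies are defined alike: the difference between the reactant and the product, each at its lowest located minimum, with the left-hand side subtracted. In the gas phase the reaction energy of the 3-furyl member is -41.1 kcal/mol and that of the cyclopropyl member -36.7 kcal/mol: a difference of 4.4 kcal/mol, and the 3-furyl member lies lower. For the reaction energy in a conductor-like polarizable continuum model of toluene the calculation returns -41.8 kcal/mol for the 3-furyl member and -37.4 kcal/mol for the cyclopropyl member, so that the 3-furyl member lies 4.4 kcal/mol lower. Subtracting the 3-furyl member's reaction energy from the cyclopropyl member's gives the energy of a formal exchange: the cyclopropyl member's reaction forwards, the 3-furyl member's backwards. The step from the gas phase to the conductor-like model of toluene changes the reaction energy of the 3-furyl member by -0.7 kcal/mol and that of the cyclopropyl member by -0.7 kcal/mol: the difference stays at +4.4 kcal/mol, the same to the tenth. From 1,515 reactions of this class 1,477 pairs were formed and counted: a pair's difference changes by a median of 0.3 kcal/mol, against 0.6 kcal/mol for a reaction energy alone, both as sizes; in eight pairs out of ten the change is 0.6 kcal/mol or less; 1,083 pairs can be ranked in the gas phase, and in the conductor-like model of toluene the ranking is unchanged in 1,015, reversed in none and lost, as too close, in 68; that count includes this pair. On a further pair from this class, the difference in the gas phase is kept as the estimate in the conductor-like model of toluene, with 0.6 kcal/mol either way covering eight cases out of ten; the ranking is kept in 1,015 of 1,083 ranked pairs; single reaction energies are shifted at least twice as much, 0.6 kcal/mol against 0.3 kcal/mol in the median; agreement between the two settings is counted; the accuracy of the continuum model is a separate matter. The rule holds exactly here: the difference is the same to the tenth at both settings; and the 3-furyl member keeps the lower reaction energy from the gas phase to the conductor-like model of toluene.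

How often such an estimate holds was counted on some computed cases of the class; for further cases it may hold less often.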